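Which bonds have to be made and which have to be broken in this step, `O=[N+]([O-])[C@@H]1[C@@H](C2CC2)[C@H:8]2[C:3](=O)[O:4][C@@H:2]1[CH:6]=[CH:5]2>>O=[C:3]=[O:4].O=[N+]([O-])[C@@H]1[C@@H](C2CC2)[CH:8]=[CH:5][CH:6]=[CH:2]1`?

The step drawn here, read from left to right, is a retro-Diels-Alder loss of carbon dioxide from the bicyclic adduct of a 2-pyrone and an alkene.

Two bonds have to break: C8-C3 and C2-O4. C8-C3 is a carbon-carbon bond, C2-O4 is a carbon-oxygen bond, and both belong to the lactone bridge of the reactant. No bond is made between atoms that stood apart on the left. What is new on the product side is double bonds between atoms that were already joined. C8-C5 rises to a double bond, and C6-C2 rises to a double bond. C5-C6, drawn as the double bond of the reactant, drops to a single bond. O4-C3 rises to a double bond.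

Now the molecules on each side. On the left stands one molecule, `O=[C:3]1[O:4][C@@H:2]2[CH:6]=[CH:5][C@H:8]1[C@H](C1CC1)[C@H]2[N+](=O)[O-]`, a bicyclic lactone with C8 and C2 as its bridgeheads. One bridge is C3 and O4, the second is C5 and C6, and the third is a pair of saturated ring carbons. On the right stand two molecules. One is carbon dioxide, `O=[C:3]=[O:4]`, with C3 bound to O4 and to the carbonyl oxygen of the lactone. The other is `O=[N+]([O-])[C@H]1C=CC=C[C@@H]1C1CC1`, a cyclohexadiene.

C8 and C2 each carry one hydrogen. The saturated carbon bonded to C8 bears a cyclopropyl group. The saturated carbon bonded to C2 bears a nitro group, drawn with a positive nitrogen and a negative oxygen.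

Each reaction energy is the difference between the separate, relaxed molecules of the two sides: what the product side has, less what the reactant side has; the geometries, the harmonic frequencies and the energies all come from one level, B3LYP-D3(BJ)/def2-SVP in the gas phase; the class is one in which one molecule becomes two. A correction of -3.5 kcal/mol leads from this step's reaction energy of -3.4 kcal/mol in electronic energy to -6.9 kcal/mol with zero-point energy. Zero-point energy is what vibrations hold even at absolute zero; where one molecule splits, some of its vibrations turn into translation and rotation of the two parts, which takes from the product side's zero-point energy. Over all 8,144 computed steps in which one molecule becomes two, whatever their class, none larger than 24 non-hydrogen atoms, the middle one of the corrections is -3.8 kcal/mol; four in five stay between -5.0 kcal/mol and -2.4 kcal/mol; without a class to go by, the estimate is the electronic reaction energy less 3.8 kcal/mol, give or take 1.4 kcal/mol. Set apart as this class, 384 counted steps show a median correction of -3.6 kcal/mol, with -3.8 kcal/mol to -3.1 kcal/mol for four in five; the step told here stands inside that range. With the class known, take 3.6 kcal/mol off a further step's electronic reaction energy to get the one with zero-point energy, with a margin of 0.5 kcal/mol (how far that range reaches from its median); what the margin covers is the correction's spread, not the error of a reaction energy. For this step the coarser estimate is -7.2 kcal/mol, the computed value -6.9 kcal/mol: 0.3 kcal/mol away, inside the coarser rule's margin of 1.4 kcal/mol. Worked with the class's median, -3.4 kcal/mol less 3.6 kcal/mol comes to -7.0 kcal/mol, 0.1 kcal/mol from the computed -6.9 kcal/mol, inside the class's margin of 0.5 kcal/mol; the nearer estimate is the class's.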